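In the reaction `COC(=O)[C:8]1=[C:3](C)[N:10](C)[C:2](=[O:6])[C:4]1=[O:9]>>COC(=O)[C:8](/[C:3](C)=[N:10]/C)=[C:4]=[O:9].[C-:2]#[O+:6]`, the groups at the reacting atoms can be read off the left-hand structure: a methyl group sits on N10, another methyl group sits on C3, and the ester group, a methoxycarbonyl unit, sits on C8. The atoms C2 and C4 bear no carbon substituent outside the ring; each carries its own oxygen, O6 on C2 and O9 on C4.

As drawn, from left to right, this step is a loss of carbon monoxide from a pyrrole-2,3-dione to an imidoylketene.

The reactant `COC(=O)[C:8]1=[C:3](C)[N:10](C)[C:2](=[O:6])[C:4]1=[O:9]` is a five-membered ring of the atoms C8, C3, N10, C2 and C4: one nitrogen and four carbons. Within this ring, C8 and C3 are joined by a double bond, C2 is an amide carbonyl carbon bonded to N10, and C4 is a ketone carbonyl carbon bonded to C8. The two carbonyl carbons are direct neighbours, joined by the single bond C2-C4. The methyl-bearing C3 stands between C8 and N10, and the ester-bearing C8 stands between C3 and C4.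

Two bonds break in this step, both of them at C2: N10-C2 and C2-C4. No new connection between atoms appears on the right-hand side. With these two bonds cut, C2 and O6 leave the ring as one diatomic unit, `[C-:2]#[O+:6]`, drawn with a triple bond between C2 and O6 and with a negative formal charge on C2 and a positive one on O6. In the reactant, the C2-O6 bond is drawn as a double bond. The four remaining ring atoms make up the open chain N10, C3, C8, C4 of `COC(=O)[C:8](/[C:3](C)=[N:10]/C)=[C:4]=[O:9]`. Along this chain, N10-C3 rises to a double bond, which makes C3 an imine carbon. C8-C3 drops to a single bond. C4-C8 rises to a double bond, and C4 is then bonded to C8 and O9 in the ketene unit. The C4-O9 bond is drawn double on both sides of the arrow. In the product, C8 carries the ester group, the imine carbon C3 and the ketene carbon C4, while C3 and N10 each keep their methyl group.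

At B3LYP-D3(BJ)/def2-SVP in the gas phase: electronic energies, counted from the minimum at the reactant end of the path; a bond's progress is the share made of its change in Wiberg bond order between the path's two ends. The step has a barrier of 48.2 kcal/mol and a reaction energy of +38.0 kcal/mol. At the saddle point N10-C2 measures 2.10 Å (bond order 0.31) and C2-C4 measures 2.34 Å (bond order 0.20). On the mean the two breaking bonds have come 75% of their way at the saddle point; the 49 steps of its class computed alike show a median of 75%, eight of ten between 71% and 78%: this step lies inside that span. These steps split at their median reaction energy, +39.7 kcal/mol: the less uphill half has its saddle points at a median of 73%, the other half at 75%: in this class the bonds have come less far at the saddle points of the less uphill steps; this step is of the less uphill half. Three classes computed alike, in the order of their median reaction energies, each with that median and with the median of how far the bonds have come at its saddle points: 3,848 steps of the kind a Diels-Alder reaction: -34.9 kcal/mol, 35%; 209 steps of the kind a four-electron ring opening of a 2H-oxete: -27.6 kcal/mol, 48%; this step's own class, 49 steps: +39.7 kcal/mol, 75%. Eight of ten or more of the steps of this step's class keep within 4 points of its median; allow for as much on a next step of the class; less far the less uphill that next step is. For steps of this kind the more reliable ωB97M-V/def2-TZVP puts the reaction energy about 9 kcal/mol lower than B3LYP-D3(BJ)/def2-SVP does, which would make it about +29 kcal/mol for this step. At ωB97M-V/def2-TZVP the median reaction energy for this step's class would be about +31 kcal/mol in place of +39.7 kcal/mol.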